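The tert-butoxy member: `CS[CH:6]=[C:9]=O.CC(C)(C)OC[CH:3]=[O:8]>>CS[C@H:6]1[C:9](=O)[O:8][C@H:3]1COC(C)(C)C`. The methoxycarbonyloxy member: `CS[CH:6]=[C:9]=O.COC(=O)OC[CH:3]=[O:8]>>COC(=O)OC[C@@H:3]1[C@H:6](SC)[C:9](=O)[O:8]1`.

The pair shown is made of two reactions of a single class: each time, from left to right as drawn, a [2+2] cycloaddition of a ketene with a carbonyl compound to a beta-lactone.

The single change between the two reactions is one group: the tert-butoxy member carries a tert-butoxy group where the methoxycarbonyloxy member carries a methoxycarbonyloxy group. On the left-hand side of each reaction stand two molecules. One is a ketene, common to both members, with a methylsulfanyl group on C6, C6 doubly bonded to C9, and C9 doubly bonded to its oxygen. The other is an aldehyde whose carbonyl carbon C3, doubly bonded to O8, bears a hydrogen and a side chain. On the right-hand side of each reaction stands one molecule, with a four-membered ring of C6, C9, O8 and C3. For both members, C6-C3 forms and C9-O8 forms. C6-C9 drops to a single bond, and C3-O8 drops to a single bond; the drawing has no bond gone altogether. The changed group stands on a methylene carbon bonded to C3, in the aldehyde on the left-hand side and outside the ring on the right-hand side. On each side, the group stands further off from the atoms whose bonds change, with that carbon between it and C3.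

The four numbers rest on the structures optimised at B3LYP-D3(BJ)/def2-SVP; either member's reaction energy is a difference between the separate, relaxed molecules of the two sides: right-hand side less left-hand side; a difference of 1.0 kcal/mol or less is too close to call; above that, the lower reaction energy is the more negative or less positive one; what is compared throughout is the electronic reaction energy in the gas phase.

For the reaction energy at B3LYP-D3(BJ)/def2-SVP the calculation returns -34.5 kcal/mol for the tert-butoxy member and -32.9 kcal/mol for the methoxycarbonyloxy member: the tert-butoxy member is lower in reaction energy by 1.6 kcal/mol.

The reaction energies at ωB97M-V/def2-TZVP are -33.8 kcal/mol (the tert-butoxy member) and -32.0 kcal/mol (the methoxycarbonyloxy member); the two differ by 1.8 kcal/mol, with the tert-butoxy member the lower.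

The difference, the methoxycarbonyloxy member's reaction energy less the tert-butoxy member's, is itself a reaction energy: that of a formal exchange, the methoxycarbonyloxy member's reaction run forwards and the tert-butoxy member's run backwards.

As the level changes, the tert-butoxy member's reaction energy shifts by +0.7 kcal/mol, the methoxycarbonyloxy member's by +0.9 kcal/mol; the difference was +1.6 kcal/mol and becomes +1.8 kcal/mol: a change of 0.2 kcal/mol.

Within the class (461 counted pairs from 357 reactions), a reaction energy shifts by 0.8 kcal/mol in the median, a difference by 0.4 kcal/mol (sizes only); eight in ten differences change by 0.9 kcal/mol at most; of 393 pairs with a lower member at B3LYP-D3(BJ)/def2-SVP, that member is still the lower at ωB97M-V/def2-TZVP in 382, the other one in none, and the call is too close in 11; the pairs counted for the class include this pair.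

If a pair is a new one of this class, the difference at B3LYP-D3(BJ)/def2-SVP is kept as the estimate at ωB97M-V/def2-TZVP, with 0.9 kcal/mol either way covering eight cases out of ten; in 382 of the 393 ranked pairs the lower member stays the same; one reaction energy alone shifts by 0.8 kcal/mol in the median, at least double the 0.4 kcal/mol of a difference; the counts compare one setting with the other and give no verdict on either level.

The rule, applied to this pair, misses by 0.2 kcal/mol, within the 0.9 kcal/mol allowed; the ranking is the same both times: the tert-butoxy member lies lower at B3LYP-D3(BJ)/def2-SVP and at ωB97M-V/def2-TZVP.

How often such an estimate holds was counted on some computed cases of the class; for further cases it may hold less often.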